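`COC(=O)c1ccc(-[c:6]2[n:7][n:2][n:9](C)[n:4]2)o1`

Let us start with what hangs on the ring. The tetrazole is a five-membered ring of one carbon and four nitrogens. On C6 sits a furan ring, and the far end of that furan carries a methyl ester. On N9 sits a methyl group, and the ring neighbours of N9 are N2 and N4.

We write the step on the board: `COC(=O)c1ccc(-[c:6]2[n:7][n:2][n:9](C)[n:4]2)o1>>COC(=O)c1ccc([C:6]#[N+:4][N-:9]C)o1.[N:7]#[N:2]`.

As drawn, from left to right, this step is a loss of dinitrogen from a 2,5-disubstituted tetrazole to a nitrile imine.

As drawn, C6-N7 and N9-N2 break. N7 and N2 leave as `N#N`, while C6, N4 and N9 remain in `C[N-:9][N+:4]#[C:6]c1ccc(C(=O)OC)o1`, with N4 formally positive and N9 formally negative.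

What should this cost? From the structures one would expect the transition state to have given up the stability of the ring before the dinitrogen unit is complete. The forecaster judged the substituents to matter little beside the cost of opening the ring. At the far end of the step, the forecaster expected the products to lie above the reactant in electronic energy, since the dipole should be less stable than the ring.

So how high is the climb? For our first number we agree that energies are given in electronic energy at ωB97M-V/def2-TZVP//B3LYP-D3(BJ)/def2-SVP in the gas phase, unless something else is named, and a barrier is counted from the reactant at its lowest located minimum. The calculation gives a barrier in electronic energy above the reactant at its lowest located minimum at ωB97M-V/def2-TZVP//B3LYP-D3(BJ)/def2-SVP in the gas phase that comes to 52.2 kcal/mol. The blind forecast of 41.0 kcal/mol for the barrier in electronic energy above the reactant at its lowest located minimum at ωB97M-V/def2-TZVP//B3LYP-D3(BJ)/def2-SVP in the gas phase lies 11.2 kcal/mol under the calculated value.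

Now we keep the same saddle point and walk through the kinds of energy. Next comes a barrier in electronic energy with zero-point energy above the reactant at its lowest located minimum at ωB97M-V/def2-TZVP//B3LYP-D3(BJ)/def2-SVP in the gas phase that comes to 48.3 kcal/mol. Beside it we write a barrier in enthalpy above the reactant at its lowest located minimum at ωB97M-V/def2-TZVP//B3LYP-D3(BJ)/def2-SVP in the gas phase that comes to 49.1 kcal/mol. The step then shows a barrier in free energy (harmonic, 1 atm) above the reactant at its lowest located minimum at ωB97M-V/def2-TZVP//B3LYP-D3(BJ)/def2-SVP in the gas phase that comes to 47.3 kcal/mol. The low modes bring us to a barrier in free energy (low modes after Grimme, 1 atm) above the reactant at its lowest located minimum at ωB97M-V/def2-TZVP//B3LYP-D3(BJ)/def2-SVP in the gas phase that comes to 47.6 kcal/mol.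

The standard state of a free energy is the reference pressure or concentration at which each species is counted. With that reference moved, we write a barrier in free energy (harmonic, 1 M) above the reactant at its lowest located minimum at ωB97M-V/def2-TZVP//B3LYP-D3(BJ)/def2-SVP in the gas phase that comes to 47.3 kcal/mol and a barrier in free energy (low modes after Grimme, 1 M) above the reactant at its lowest located minimum at ωB97M-V/def2-TZVP//B3LYP-D3(BJ)/def2-SVP in the gas phase that comes to 47.6 kcal/mol.

Now the level of theory: keeping the structures of the saddle point and of the minima on both sides as B3LYP-D3(BJ)/def2-SVP gave them, the barrier in electronic energy above the reactant at its lowest located minimum in the gas phase is 43.9 kcal/mol at B3LYP-D3(BJ)/def2-SVP, 40.4 kcal/mol at B3LYP-D3(BJ)/def2-TZVP, 51.8 kcal/mol at ωB97X-D/6-311+G(d,p) and 52.2 kcal/mol at ωB97M-V/def2-TZVP. Two shifts go on the board beside that line. Set against B3LYP-D3(BJ)/def2-SVP, B3LYP-D3(BJ)/def2-TZVP//B3LYP-D3(BJ)/def2-SVP lowers the barrier, counted from the reactant at its lowest located minimum, by 3.5 kcal/mol, both in electronic energy in the gas phase. Set against B3LYP-D3(BJ)/def2-SVP, ωB97X-D/6-311+G(d,p)//B3LYP-D3(BJ)/def2-SVP raises the barrier, counted from the reactant at its lowest located minimum, by 7.9 kcal/mol, both in electronic energy in the gas phase.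

One last set of shifts goes on the board. Going from the gas phase to a conductor-like polarizable continuum model of toluene at B3LYP-D3(BJ)/def2-SVP, in electronic energy, raises the barrier, counted from the reactant at its lowest located minimum, by 2.1 kcal/mol. Going from the gas phase to the SMD (solvation model based on density) continuum model of toluene at B3LYP-D3(BJ)/def2-SVP, in electronic energy, raises the barrier, counted from the reactant at its lowest located minimum, by 2.9 kcal/mol. Two more lines join them. Going from the gas phase to a conductor-like polarizable continuum model of acetonitrile at B3LYP-D3(BJ)/def2-SVP, in electronic energy, raises the barrier, counted from the reactant at its lowest located minimum, by 3.8 kcal/mol. Going from the gas phase to the SMD (solvation model based on density) continuum model of acetonitrile at B3LYP-D3(BJ)/def2-SVP, in electronic energy, raises the barrier, counted from the reactant at its lowest located minimum, by 4.9 kcal/mol.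

Where does the step lead? The path has a reaction energy of 24.2 kcal/mol in electronic energy between the minima at the two ends of the path at ωB97M-V/def2-TZVP//B3LYP-D3(BJ)/def2-SVP in the gas phase. It also has a reaction energy of 22.0 kcal/mol in electronic energy between the minima at the two ends of the path at B3LYP-D3(BJ)/def2-SVP in the gas phase. The two sides show a reaction energy of 25.7 kcal/mol in electronic energy between the separate, relaxed molecules of the two sides at ωB97M-V/def2-TZVP//B3LYP-D3(BJ)/def2-SVP in the gas phase. The blind forecast of 24.0 kcal/mol for the reaction energy in electronic energy between the separate, relaxed molecules of the two sides at ωB97M-V/def2-TZVP//B3LYP-D3(BJ)/def2-SVP in the gas phase lies 1.7 kcal/mol under the calculated value and counts as a hit.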